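Which bonds have to be made and broken in `COc1cccc([C@@H:8]([CH:6]=[CH2:7])[O:9][C:1]#[N:2])c1>>COc1cccc(/[CH:8]=[CH:6]\[CH2:7][N:2]=[C:1]=[O:9])c1`? N2-C7 has to form and O9-C8 has to break.

As drawn, from left to right, this step is a [3,3]-sigmatropic rearrangement of an allylic cyanate or thiocyanate to an isocyanate or isothiocyanate.

What does the reactant hold at these atoms? C8 is a stereocentre. It carries one hydrogen, O9, a vinyl group made of C6 and C7, and a benzene ring with a methoxy group meta to C8. O9 links C8 to C1, and C1 is the carbon of a cyano group whose nitrogen is N2. C6 carries one hydrogen. C7 is the terminal methylene of the vinyl group and bears two hydrogens. N2 is bonded to C1 alone.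

Which other bonds change between the two sides? Four bonds change their order as drawn, and none of these four forms or breaks. C1-O9 rises to a double bond, and N2-C1 drops from a triple to a double bond. C8-C6 rises to a double bond, and C6-C7 drops to a single bond.

How are the reacting atoms arranged at the saddle point? N2, C1, O9, C8, C6 and C7 form a ring of six atoms there.

What is new in the product `COc1cccc(/[CH:8]=[CH:6]\[CH2:7][N:2]=[C:1]=[O:9])c1`? An isocyanate group now stands on a methylene carbon, with N2 bearing C7 and C1, and C1 bearing O9. C8 is an alkene carbon with its hydrogen and the methoxy-bearing benzene ring, and it is no longer a stereocentre. Across the double bond, the benzene ring and C7 stand cis as drawn.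

Gas phase, electronic energies, barriers from the reactant at its lowest located minimum; the geometries come from B3LYP-D3(BJ)/def2-SVP.

Between B3LYP-D3(BJ)/def2-SVP and ωB97M-V/def2-TZVP this step's barrier moves by +5.8 kcal/mol: from 12.9 kcal/mol to 18.7 kcal/mol. Eight of ten of the 165 steps of its class computed alike show a move between +4.1 kcal/mol and +6.9 kcal/mol, with a median of +5.1 kcal/mol: this step lies inside that span. What to allow for on a next step of this class computed alike: 1.8 kcal/mol around the barrier at B3LYP-D3(BJ)/def2-SVP with the class's median added, as in eight of ten or more of these steps. For this step the sum is 18.0 kcal/mol and the barrier at ωB97M-V/def2-TZVP 18.7 kcal/mol: 0.7 kcal/mol apart, within the allowance.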